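I start with what is drawn. The reactant is `N[C:6](=[CH2:2])/[CH:7]=[CH:3]\N`. Four carbons run in a chain: C2, C6, C7, C3. C2 is a methylene end. C6 carries an amino group. C7 carries only a hydrogen. C3 is the other end of the chain and carries the second amino group. The product is `N[C:6]1=[CH:7][C@@H:3](N)[CH2:2]1`, a ring of four carbons.

Which bonds must change? C3-C2 forms, and that closes the ring. C6-C2 drops to a single bond. C6-C7 rises to a double bond. C7-C3 drops to a single bond. One new bond, three bonds that trade their order. In the product the amino group on C6 sits on the ring double bond, and the amino group on C3 sits on a saturated carbon.

Now the guessing, from the structures alone. The forecaster reasoned that only one bond is made and that the rest is a reshuffling of the pi system. It would therefore run as one continuous stage with no intermediate. The forecaster argued that the closure is costly and intrinsically uphill, so the transition state should look like the partly bonded ring. It expected a late transition state for that reason. The forecaster thought that the two amino groups would soften the barrier somewhat, and it guessed a barrier moderately lowered from that of the unsubstituted closure.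

I commit to that and walk the path. Two conventions come along. On bonding, bond orders are Wiberg bond orders in the IAO basis and charges are IAO charges. On energies, unless something else is named, an energy here is an electronic energy at B3LYP-D3(BJ)/def2-SVP in the gas phase, and a barrier is counted from the minimum at the reactant end of the path.

I watch the two chain ends, C2 and C3, at the top of the path. By the calculation, 50% into the stretch of the path in which the bonds change, the electronic energy at B3LYP-D3(BJ)/def2-SVP in the gas phase stands at 54.6 kcal/mol above the minimum at the reactant end of the path; C3-C2 is 2.19 Å long (bond order 0.55). Where is the saddle point on this scale? By the calculation, the transition state lies at 50% of the stretch of the path in which the bonds change. On the position, the blind forecast that the transition state would be late does not hold: judged by how far the bond changes have come, the transition state is central.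

How high is the climb? The calculation gives a 54.6 kcal/mol barrier in electronic energy above the minimum at the reactant end of the path at B3LYP-D3(BJ)/def2-SVP in the gas phase. A second functional on the same geometry gives a 54.8 kcal/mol barrier in electronic energy above the minimum at the reactant end of the path at ωB97M-V/def2-TZVP//B3LYP-D3(BJ)/def2-SVP in the gas phase. On the height, the blind forecast of 38.0 kcal/mol for the barrier in electronic energy above the minimum at the reactant end of the path at B3LYP-D3(BJ)/def2-SVP in the gas phase came out 16.6 kcal/mol too low.

Next I go past the top and look at the same pair of carbons at the end of the stretch. What is the distance between the ends there, and where does the energy stand? By the calculation, 100% into the stretch of the path in which the bonds change, the electronic energy at B3LYP-D3(BJ)/def2-SVP in the gas phase stands at 28.1 kcal/mol above the minimum at the reactant end of the path; C3-C2 is 1.76 Å long (bond order 0.92).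

One question is left, the number of stages between the two ends of the path. On the shape of the profile, the blind forecast that the path would run in one stage holds: the path runs in one stage.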